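`FC(F)(F)c1ccc([C@@H:3]2[CH:1]=[CH:6][S:2]2)cc1>>FC(F)(F)c1ccc(/[CH:3]=[CH:1]/[CH:6]=[S:2])cc1`

`Fc1ccc([C@H:3]2[CH:1]=[CH:6][S:2]2)cc1>>Fc1ccc(/[CH:3]=[CH:1]/[CH:6]=[S:2])cc1`

The two reactions drawn here belong to one class: read from left to right, each is a four-electron ring opening of a 2H-thiete.

The single change in constitution between the two structures lies at the para position of the aryl ring on C3: the 4-(trifluoromethyl)phenyl member carries a trifluoromethyl group there, and the 4-fluorophenyl member carries a fluorine atom. The aryl ring is bonded directly to C3, an atom that loses a bond in the reaction; the changed substituent stands further off, on the ring carbon opposite that attachment. The rest of the drawing is common to both members, except that the reactants are drawn with opposite configurations at C3, which does not affect the barriers. Each reactant contains a four-membered ring of three carbons and one sulfur. Within this ring, S2 is bonded to C3 and C6, C3 is bonded to C1, and C1 is joined to C6 by a double bond. C3 also bears one hydrogen and is the stereocentre of the reactant. In the reaction the S2-C3 bond breaks and the ring opens. No new bond forms between atoms that were unconnected. C1-C3 rises to a double bond, C6-C1 drops to a single bond, and S2-C6 rises to a double bond. Each product is an open-chain thioaldehyde with the aryl ring on C3, the C1-C3 double bond drawn trans, and S2 at the chain end.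

Each structure is the one optimised in the gas phase, with the solvent model added by a single-point calculation; the zero of both barriers is the reactant at its lowest located minimum; a gap is called only where it is larger than 1.0 kcal/mol; the kind of energy and the level stay the same throughout: electronic energy, at B3LYP-D3(BJ)/def2-SVP. In the gas phase the barrier is 15.7 kcal/mol for the 4-(trifluoromethyl)phenyl member and 14.0 kcal/mol for the 4-fluorophenyl member: the two lie 1.7 kcal/mol apart, and the 4-fluorophenyl member has the lower barrier. In a conductor-like polarizable continuum model of toluene one finds a barrier of 15.0 kcal/mol for the 4-(trifluoromethyl)phenyl member and of 13.1 kcal/mol for the 4-fluorophenyl member: the two lie 1.9 kcal/mol apart, and the 4-fluorophenyl member has the lower barrier. Set against the gas phase, the conductor-like model of toluene moves the 4-(trifluoromethyl)phenyl member's barrier by -0.7 kcal/mol and the 4-fluorophenyl member's by -0.9 kcal/mol: the gap (the 4-fluorophenyl member's barrier less the 4-(trifluoromethyl)phenyl member's) goes from -1.7 kcal/mol to -1.9 kcal/mol and so moves by 0.2 kcal/mol. Over 120 counted pairs, made of 97 reactions of this class, a barrier's move has a median size of 0.6 kcal/mol, a gap's move one of 0.2 kcal/mol, and eight of ten gaps move by no more than 0.5 kcal/mol; where the gap is called in the gas phase, in 76 pairs, the order holds in the conductor-like model of toluene in 73, turns in none and is too close to call in 3; this pair is one of those counted. Where a further pair of the class comes in, carry the gap over from the gas phase to the conductor-like model of toluene unchanged and allow 0.5 kcal/mol, which covers eight cases of ten; against a gap's 0.2 kcal/mol, a barrier's own median move is 0.6 kcal/mol: twice as much or more; these numbers leave aside how near the continuum model comes to the truth. This pair's own move of the gap, 0.2 kcal/mol, lies within the 0.5 kcal/mol that covers eight cases of ten; and the order stands: the lower barrier is the 4-fluorophenyl member's in the gas phase and in the conductor-like model of toluene.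

How often such an estimate holds was counted on some computed cases of the class; for further cases it may hold less often.

Outside that comparison, on the same geometries, the more reliable ωB97M-V/def2-TZVP gives gas-phase barriers of 23.3 kcal/mol for the 4-(trifluoromethyl)phenyl member and 21.6 kcal/mol for the 4-fluorophenyl member.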